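Two bonds have to be made in `CC(=O)[C:6]#[N+:3][S-:5].CN(c1ccccc1)[C:8]#[N:9]>>CC(=O)[c:6]1[n:3][s:5][c:8](N(C)c2ccccc2)[n:9]1`: C6-N9 and S5-C8. No bond on the drawing comes apart. C6-N3 and N9-C8 stand as triple bonds on the left and as ring bonds on the right. In the first reactant, N3 carries a formal positive charge and S5 a formal negative one, and C6 bears the acetyl group. In the second reactant, C8 bears a nitrogen with a methyl and a phenyl group on it, and N9 stands at the end of the chain. In the drawn product, C6, N3, S5, C8 and N9 make up a five-membered ring.

The step drawn here, read from left to right, is a 1,3-dipolar cycloaddition of a nitrile sulfide to a cyano group.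

The saddle point of this step and the minima on both sides were optimised at B3LYP-D3(BJ)/def2-SVP, and every other level here is a single point on those geometries. How high is the barrier at the level of the geometry, and what does each of the other levels give for it? Here the level is B3LYP-D3(BJ)/def2-SVP in the gas phase, energies are told in electronic energy and a barrier is measured from the separated molecules, save where something else is named. For the level of the geometry, the calculation finds a 2.8 kcal/mol barrier in electronic energy above the separated molecules at B3LYP-D3(BJ)/def2-SVP in the gas phase.

Now the single points on those structures, one level after another. The opening one yields an 11.4 kcal/mol barrier in electronic energy above the separated molecules at B3LYP/6-31G(d)//B3LYP-D3(BJ)/def2-SVP in the gas phase. Its neighbour, with a second basis set, yields a 10.7 kcal/mol barrier in electronic energy above the separated molecules at B3LYP/def2-SVP//B3LYP-D3(BJ)/def2-SVP in the gas phase. The third single point comes out as a 9.5 kcal/mol barrier in electronic energy above the separated molecules at M06-2X/def2-TZVP//B3LYP-D3(BJ)/def2-SVP in the gas phase. The fourth stands at a 2.3 kcal/mol barrier in electronic energy above the separated molecules at PBE0-D3(BJ)/def2-SVP//B3LYP-D3(BJ)/def2-SVP in the gas phase. The fifth stands at a 5.6 kcal/mol barrier in electronic energy above the separated molecules at PBE0-D3(BJ)/def2-TZVP//B3LYP-D3(BJ)/def2-SVP in the gas phase.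

What separates the two ends of the step, the two reactants and the ring? The level of the geometry has a reaction energy of -60.3 kcal/mol in electronic energy between the separate, relaxed molecules of the two sides at B3LYP-D3(BJ)/def2-SVP in the gas phase. The opening single point has a reaction energy of -52.1 kcal/mol in electronic energy between the separate, relaxed molecules of the two sides at B3LYP/6-31G(d)//B3LYP-D3(BJ)/def2-SVP in the gas phase. Its neighbour has a reaction energy of -52.3 kcal/mol in electronic energy between the separate, relaxed molecules of the two sides at B3LYP/def2-SVP//B3LYP-D3(BJ)/def2-SVP in the gas phase. The third has a reaction energy of -60.9 kcal/mol in electronic energy between the separate, relaxed molecules of the two sides at M06-2X/def2-TZVP//B3LYP-D3(BJ)/def2-SVP in the gas phase. The fourth has a reaction energy of -70.7 kcal/mol in electronic energy between the separate, relaxed molecules of the two sides at PBE0-D3(BJ)/def2-SVP//B3LYP-D3(BJ)/def2-SVP in the gas phase. The fifth has a reaction energy of -68.5 kcal/mol in electronic energy between the separate, relaxed molecules of the two sides at PBE0-D3(BJ)/def2-TZVP//B3LYP-D3(BJ)/def2-SVP in the gas phase.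

How far does each barrier stand from the one at the level of the geometry? Taking the levels in the order used so far, set against B3LYP-D3(BJ)/def2-SVP, B3LYP/6-31G(d)//B3LYP-D3(BJ)/def2-SVP raises the barrier, counted from the separated molecules, by 8.6 kcal/mol; both barriers are in electronic energy in the gas phase. What does the dispersion term contribute at the level of the geometry? At B3LYP-D3(BJ)/def2-SVP, in electronic energy, the D3(BJ) dispersion term lowers the barrier, counted from the separated molecules, by 7.9 kcal/mol. And the third single point? Set against B3LYP-D3(BJ)/def2-SVP, M06-2X/def2-TZVP//B3LYP-D3(BJ)/def2-SVP raises the barrier, counted from the separated molecules, by 6.7 kcal/mol; both barriers are in electronic energy in the gas phase. The fourth comes now: set against B3LYP-D3(BJ)/def2-SVP, PBE0-D3(BJ)/def2-SVP//B3LYP-D3(BJ)/def2-SVP moves the barrier, counted from the separated molecules, by 0.5 kcal/mol: the two values count as about the same; both barriers are in electronic energy in the gas phase. For the fifth, set against B3LYP-D3(BJ)/def2-SVP, PBE0-D3(BJ)/def2-TZVP//B3LYP-D3(BJ)/def2-SVP raises the barrier, counted from the separated molecules, by 2.8 kcal/mol; both barriers are in electronic energy in the gas phase.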